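The groups around the reacting atoms can be read off `c1(c(O)c(OC)c2c3c(c4ccccc4n13)[c:9]c(OC[CH:5]=[CH2:1])n2)=O>>O1c2nc3c4c([c:9]2[C@@H:5](C1)[CH2:1])c1c(cccc1)n4c(c(O)c3OC)=O`. In the reactant, C9 is a ring carbon with an open valence and no hydrogen. The ring carbon next to it bears an oxygen, and that oxygen carries the allyl group: a methylene, then C5, then the methylene end C1, with C1-C5 drawn as a double bond. Elsewhere on the ring system stand a methoxy group, a hydroxy group and a carbonyl group; none of them is bonded to C9, C5 or C1.

Which bonds have to change? The reaction is a five-membered ring closure by an aryl radical onto an allyl group. C5-C9 forms, joining the open carbon to the inner alkene carbon. C1-C5 falls to a single bond, and in the product the open valence stands on C1.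

How long are the two bonds at the transition state? The transition state shows C5-C9 at 2.29 Å in the transition structure and a C1-C5 distance of 1.35 Å at the transition state.

And on the two sides of the step? In the reactant the computation yields C1-C5 of length 1.32 Å at the path's start. The optimised product has a C5-C9 separation of 1.51 Å at the path's end and a C1-C5 distance of 1.48 Å at the product end of the path.

How high is the barrier to this closure? For the energies, values are gas-phase electronic energy, counted from the path's first minimum. Both geometries and energies rest on OrbMol v2, which is a neural network potential. The computation yields a barrier of 1.8 kcal/mol. The barrier comes from one starting conformer.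

Where does the step come out in energy? The computed step carries a reaction energy of -35.0 kcal/mol, between the minima at either end. The potential approximates ωB97M-V with def2-TZVPD.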